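`C[Si](C)(C)C[N:9]=[N+:2]=[N-:7].N#C[C:6]#[C:4]C#N>>C[Si](C)(C)C[n:9]1[n:2][n:7][c:4](C#N)[c:6]1C#N`

`N#Cc1ccc([N:9]=[N+:2]=[N-:7])cc1.N#C[C:6]#[C:4]C#N>>N#Cc1ccc(-[n:9]2[n:2][n:7][c:4](C#N)[c:6]2C#N)cc1`

Taken from left to right as drawn, the one reaction is a 1,3-dipolar cycloaddition of an azide to an alkyne and so is the other.

The single change between the two structures is the group on N9: a (trimethylsilyl)methyl group in the (trimethylsilyl)methyl member, a 4-cyanophenyl group in the 4-cyanophenyl member. Each left-hand side holds two molecules. One is the azide, a chain of three nitrogens running N9, N2, N7, with a formal plus on N2 and a formal minus on N7. The other, the same in both members, is an alkyne whose triple bond joins C4 and C6, with a cyano group on each of those two carbons. Each right-hand side holds one molecule, with a five-membered triazole ring. Going round that ring: N9, N2, N7, C4, C6, and back to N9. The same two bonds are new in both members: N9-C6 forms and N7-C4 forms. No bond is gone. The two formal charges are. C6-C4 is a triple bond on the left-hand side and a ring bond on the right-hand side; N2-N7 is an azide bond on the left and a ring bond on the right. The changed group stands directly on N9 on both sides, so on an atom whose bonds change. In the (trimethylsilyl)methyl member a methylene carbon is the atom on N9, with silicon one atom out. In the 4-cyanophenyl member a carbon of the benzene ring is the atom on N9, with the cyano group para to it.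

A difference of 1.0 kcal/mol or less is too close to call; above that, the lower reaction energy is the more negative or less positive one; both reaction energies are defined alike: the difference between the separate, relaxed molecules of the two sides, with the left-hand side subtracted; gas phase and electronic energy are common to the four reaction energies; the four numbers rest on the structures optimised at B3LYP-D3(BJ)/def2-SVP.

At M06-2X/def2-TZVP the reaction energy of the (trimethylsilyl)methyl member is -75.4 kcal/mol and that of the 4-cyanophenyl member -63.5 kcal/mol: a difference of 11.9 kcal/mol, and the (trimethylsilyl)methyl member lies lower.

At ωB97M-V/def2-TZVP the (trimethylsilyl)methyl member shows a reaction energy of -79.8 kcal/mol, the 4-cyanophenyl member one of -68.4 kcal/mol; the two differ by 11.4 kcal/mol, with the (trimethylsilyl)methyl member the lower.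

The difference, the 4-cyanophenyl member's reaction energy less the (trimethylsilyl)methyl member's, is what a formal exchange would cost or give: the 4-cyanophenyl member's reaction forwards together with the (trimethylsilyl)methyl member's backwards.

The step from M06-2X/def2-TZVP to ωB97M-V/def2-TZVP changes the reaction energy of the (trimethylsilyl)methyl member by -4.4 kcal/mol and that of the 4-cyanophenyl member by -4.9 kcal/mol; that takes the difference from +11.9 kcal/mol to +11.4 kcal/mol: a change of 0.5 kcal/mol.

For this class the count runs over 420 pairs, which draw on 327 reactions: a reaction energy shifts by 3.4 kcal/mol in the median, a difference by 0.2 kcal/mol (sizes only); eight in ten differences change by 0.4 kcal/mol at most; of 291 pairs with a lower member at M06-2X/def2-TZVP, that member is still the lower at ωB97M-V/def2-TZVP in 268, the other one in none, and the call is too close in 23; this pair is part of that count.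

For one more pair from the class, take the difference at ωB97M-V/def2-TZVP to be its value at M06-2X/def2-TZVP: within 0.4 kcal/mol of that value eight times out of ten; the ranking is kept in 268 of 291 ranked pairs; the 0.2 kcal/mol of a difference compares with 3.4 kcal/mol for a reaction energy on its own: at least double; what is measured is the change of level, not the error of either level.

In this pair the difference changes by 0.5 kcal/mol, outside the rule's 0.4 kcal/mol; at M06-2X/def2-TZVP as at ωB97M-V/def2-TZVP, the lower reaction energy belongs to the (trimethylsilyl)methyl member.

How often such an estimate holds was counted on some computed cases of the class; for further cases it may hold less often.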